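`C[S:1]Cc1cccc(F)c1.C[CH2:4][Br:3]`

Start with what sits on the two reacting atoms. S1 carries a methyl group and a benzyl group, and the ring of that benzyl group has a fluorine meta to the benzylic carbon. C4 is a methylene carbon bonded to a methyl group and to Br3. The step as drawn is `C[S:1]Cc1cccc(F)c1.C[CH2:4][Br:3]>>C[S@@+:1](Cc1cccc(F)c1)[CH2:4]C.[Br-:3]`. The step drawn here, read from left to right, is a bimolecular alkylation of a sulfide by an alkyl halide to a sulfonium salt. S1-C4 forms and C4-Br3 breaks. S1 ends up bearing three carbon groups and a positive charge, and Br3 leaves as a bromide anion, so two neutral molecules give a pair of ions.

From the structures one would expect the sulfur to attack C4 from the side opposite Br3. The forecaster reasoned that both bond changes belong to one event, so the path should run in one stage with no intermediate. The forecaster judged the sulfur a moderately good nucleophile and bromide a good leaving group. It thought the fluorine would only slightly weaken the sulfur as a donor. It reasoned that the methyl group on C4 would raise the barrier somewhat. It assumed that polar surroundings would lower the barrier. From these points the forecaster inferred a firm value for the barrier. The forecaster argued that the large sulfur could interact from a long distance, while C4-Br3 would have to loosen first. It concluded that the breaking of C4-Br3 should run ahead of the forming of S1-C4. It also concluded that the transition state should be central.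

Now for the calculation. Unless something else is named, an energy here is an electronic energy at B3LYP-D3(BJ)/ma-def2-SVP (with p functions on hydrogen) in a conductor-like polarizable continuum model of acetonitrile, and a barrier is counted from the complex of the two partners; the geometries were optimised in that medium too. By bond order is meant the Wiberg bond order in the IAO basis, by charge the IAO charge.

Begin with S1 and the two bonds at C4: in the calculation, at 26% of the stretch of the path in which the bonds change the electronic energy at B3LYP-D3(BJ)/ma-def2-SVP (with p functions on hydrogen) in a conductor-like polarizable continuum model of acetonitrile is 12.1 kcal/mol above the complex of the two partners, with S1-C4 at 2.75 Å (bond order 0.15), C4-Br3 at 2.35 Å (0.70). Where does the transition state lie? The transition state lies at 48% of the stretch of the path in which the bonds change. On its position, the blind forecast that the transition state would be central holds: judged by how far the bond changes have come at the transition state, 47% on average (under 40% early, over 60% late), the transition state is central; the per cent of the stretch says where it lies on the way, which is another measure. As for timing, the blind forecast that C4-Br3 would change before S1-C4 along the path has the numbers leaning in its favour: the bond orders put C4-Br3 ahead, though not by enough on every measure for a firm call. The forecast that the path would run in one stage holds: along the path the bonds change in one stage.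

How high is the barrier? The computed path has a barrier in electronic energy above the complex of the two partners at ωB97M-V/def2-TZVP//B3LYP-D3(BJ)/ma-def2-SVP (with p functions on hydrogen) in a conductor-like polarizable continuum model of acetonitrile that comes to 21.1 kcal/mol. Beside it stands a barrier in electronic energy above the complex of the two partners at B3LYP-D3(BJ)/ma-def2-SVP (with p functions on hydrogen) in a conductor-like polarizable continuum model of acetonitrile that comes to 15.4 kcal/mol. The blind forecast of 24.0 kcal/mol for the barrier in electronic energy above the complex of the two partners at B3LYP-D3(BJ)/ma-def2-SVP (with p functions on hydrogen) in a conductor-like polarizable continuum model of acetonitrile came out 8.6 kcal/mol too high.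

On the descent, with an eye on Br3 and S1, at 96% of the stretch of the path in which the bonds change the electronic energy at B3LYP-D3(BJ)/ma-def2-SVP (with p functions on hydrogen) in a conductor-like polarizable continuum model of acetonitrile is 1.9 kcal/mol above the complex of the two partners, with S1-C4 at 1.99 Å (bond order 0.87), C4-Br3 at 3.01 Å (0.05). The point at 96% of that stretch is not the path's end: its energy stands 12.6 kcal/mol above the minimum at the product end of the path. The step as a whole has a -10.7 kcal/mol reaction energy in electronic energy between the minima at the two ends of the path at B3LYP-D3(BJ)/ma-def2-SVP (with p functions on hydrogen) in a conductor-like polarizable continuum model of acetonitrile.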